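I read the structures as drawn before anything else. The amino member is `C[C:8](C)=[CH:7]N.C[C:2](C)=[NH:3]>>C[C:2]1(C)[NH:3][CH:7](N)[C:8]1(C)C`. The hydrogen member is `C[C:2](C)=[NH:3].C[C:8](C)=[CH2:7]>>C[C:2]1(C)[NH:3][CH2:7][C:8]1(C)C`. One partner is shared: `C[C:2](C)=[NH:3]`, with two methyl groups on C2 and one hydrogen on N3. The other partner is an alkene. C8 carries two methyl groups in both members. C7 carries an amino group in `CC(C)=CN` and a hydrogen in its place in `C=C(C)C`. That is the one change.

Where does it sit? On C7 itself, an atom that takes a new bond. C2-C8 forms. N3-C7 forms. C8-C7 drops to a single bond. C2-N3 drops to a single bond. The product is a ring of four atoms, three carbons and one nitrogen.

My questions are these. How high is each barrier? How far has each new bond come at the saddle point? What charge sits on each of the four reacting atoms? What do the two reaction energies look like?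

I fix the conventions before any energy: barriers are counted from the separate reactants, each as the data set optimised it on its own; unless something else is named they are given in electronic energy, in the gas phase, at B3LYP-D3/TZVP. The energies are the RGD1 data set's own, at B3LYP-D3/TZVP; the set assigned each saddle point to its reaction with a trained classifier and reports no path followed from any of them at a DFT level; bond orders and charges are ours, at B3LYP-D3(BJ)/def2-SVP on the data set's geometries.

Now the barriers, as computed: from the hydrogen member to the amino member the barrier in electronic energy at B3LYP-D3/TZVP in the gas phase (above the separate reactants, each as the data set optimised it on its own) goes down by 19.7 kcal/mol, from 74.0 kcal/mol to 54.3 kcal/mol.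

I turn to the saddle points and note one point of method: the charges are IAO charges and the bond orders are of Wiberg's kind, in the IAO basis, at B3LYP-D3(BJ)/def2-SVP on the data set's geometries. On position, the transition state is early in both members.

The group stands on C7. I ask about the bond at C7. The calculation finds that the share of its change in bond order that C7-N3 has made at the transition state of the hydrogen member, 40%, is larger than the share of its change in bond order that N3-C7 has made at the transition state of the amino member, 25%.

Next the charge on that carbon: the charge on C7 at the transition state of the hydrogen member, -0.06 e, is more negative than that at the transition state of the amino member, 0.17 e. Its new neighbour is N3, and there the charge on N3 at the transition state of the amino member, -0.70 e, is more negative than that at the transition state of the hydrogen member, -0.59 e.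

Now the other corner of the four-atom ring of reacting atoms. For C2, the charge on C2 at the transition state of the hydrogen member, 0.32 e, is more positive than that at the transition state of the amino member, 0.24 e. For C8, the charge on C8 at the transition state of the amino member, -0.14 e, is more positive than that at the transition state of the hydrogen member, -0.17 e.

I check the two reaction energies: the reaction energy in electronic energy at B3LYP-D3/TZVP in the gas phase (between the molecules of the two sides, each as the data set optimised it on its own) for the hydrogen member, -1.0 kcal/mol, and that for the amino member, -1.5 kcal/mol, are about the same.

One bond remains, C2-C8. On its share in each member, the share of its change in bond order that C2-C8 has made at the transition state of the hydrogen member, 31%, is smaller than that at the transition state of the amino member, 49%.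

Does that share go along with the barrier in this pair?

In this pair the lower barrier in electronic energy at B3LYP-D3/TZVP in the gas phase goes with the larger share of its change in bond order that C2-C8 has made at the transition state.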